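`C[Si](C)(C)Oc1cn[c:9]([N:3]=[N+:7]=[N-:2])[n:5]c1`

The bond that has to be made is N5-N2, and the drawn reaction shows where it lies: `C[Si](C)(C)Oc1cn[c:9]([N:3]=[N+:7]=[N-:2])[n:5]c1>>C[Si](C)(C)Oc1cn[c:9]2[n:3][n:7][n:2][n:5]2c1`. As drawn, from left to right, this step is an azide-tetrazole ring closure.

Which atoms does that bond join? N2 is the end nitrogen of the azide chain on C9, and N5 is the ring nitrogen bonded to C9. Joining them closes a five-membered ring of C9, N3, N7, N2 and N5, fused to the six-membered ring at C9 and N5. The drawing asks for no bond to break outright: the chain stays attached at C9 and becomes part of the new ring. C9-N3, a single bond in the azide as drawn, gains double-bond character. The trimethylsilyloxy group stays where it is, on the carbon across the ring from C9.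

Where do the structures come from? The saddle point and the minima on both sides were optimised at B3LYP-D3(BJ)/def2-SVP in the gas phase, and every other level below is a single point on those geometries. Two questions stay open: how much does the barrier differ from level to level on these structures, and what does each level give for the reaction energy? Energies are given in electronic energy at B3LYP-D3(BJ)/def2-SVP in the gas phase and a barrier is counted from the reactant at its lowest located minimum, unless something else is named.

What does the dispersion term alone do to the barrier? At B3LYP-D3(BJ)/def2-SVP, in electronic energy, the D3(BJ) dispersion term moves the barrier, counted from the reactant at its lowest located minimum, by 0.6 kcal/mol: the two values count as about the same.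

What happens on going to M06-2X/def2-TZVP, with another functional and another basis set? Set against B3LYP-D3(BJ)/def2-SVP, M06-2X/def2-TZVP//B3LYP-D3(BJ)/def2-SVP raises the barrier, counted from the reactant at its lowest located minimum, by 2.8 kcal/mol; both barriers are in electronic energy in the gas phase.

And what of PBE0-D3(BJ)/def2-TZVP, on the same geometries? Set against B3LYP-D3(BJ)/def2-SVP, PBE0-D3(BJ)/def2-TZVP//B3LYP-D3(BJ)/def2-SVP moves the barrier, counted from the reactant at its lowest located minimum, by 0.9 kcal/mol: the two values count as about the same; both barriers are in electronic energy in the gas phase.

Those are the differences. How high is the barrier itself at each level, taken in the same order? The calculation finds a 25.2 kcal/mol barrier above the reactant at its lowest located minimum, in electronic energy at B3LYP-D3(BJ)/def2-SVP in the gas phase. With the dispersion term taken off, the same geometries give a 25.8 kcal/mol barrier above the reactant at its lowest located minimum, in electronic energy at B3LYP/def2-SVP//B3LYP-D3(BJ)/def2-SVP in the gas phase. Next on those geometries comes a 28.0 kcal/mol barrier above the reactant at its lowest located minimum, in electronic energy at M06-2X/def2-TZVP//B3LYP-D3(BJ)/def2-SVP in the gas phase. For the remaining level, the figure is a 24.3 kcal/mol barrier above the reactant at its lowest located minimum, in electronic energy at PBE0-D3(BJ)/def2-TZVP//B3LYP-D3(BJ)/def2-SVP in the gas phase.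

What remains is the other end of the path: how does the product with its closed ring stand against the azide? The ring closure comes with a reaction energy that comes to 5.7 kcal/mol between the reactant and the product, each at its lowest located minimum, in electronic energy at B3LYP-D3(BJ)/def2-SVP in the gas phase. With the dispersion term taken off, the same geometries give a reaction energy that comes to 6.5 kcal/mol between the reactant and the product, each at its lowest located minimum, in electronic energy at B3LYP/def2-SVP//B3LYP-D3(BJ)/def2-SVP in the gas phase. Next comes a reaction energy that comes to 2.5 kcal/mol between the reactant and the product, each at its lowest located minimum, in electronic energy at M06-2X/def2-TZVP//B3LYP-D3(BJ)/def2-SVP in the gas phase. The remaining level, on those geometries, gives a reaction energy that comes to 0.1 kcal/mol between the reactant and the product, each at its lowest located minimum, in electronic energy at PBE0-D3(BJ)/def2-TZVP//B3LYP-D3(BJ)/def2-SVP in the gas phase.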